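In `C=C[N:1]=[N+:5]=[N-:7].FC(F)(F)[C:9]#[C:2]C(F)(F)F>>C=C[n:1]1[n:5][n:7][c:2](C(F)(F)F)[c:9]1C(F)(F)F` a vinyl group sits on N1 of the azide, and a trifluoromethyl group sits on each alkyne carbon, C9 and C2. The second reaction keeps that alkyne and puts a pentafluorophenyl ring on N1, in `[N-:7]=[N+:5]=[N:1]c1c(F)c(F)c(F)c(F)c1F`. The varied group therefore stands directly on an atom that gains a bond: N1-C9 forms, and N7-C2 forms at the other end of the azide. The product in each case holds a five-membered triazole ring.

What should this one change do to the barrier? The forecaster reasoned that the two trifluoromethyl groups would make the alkyne very electron-poor, and that the filled orbital of the azide would donate into its empty orbital. It expected the pentafluorophenyl ring to pull density off the azide and weaken that donation. The forecaster thought the vinyl group would extend the filled orbital of the azide and raise it. The ortho fluorines of the ring should also add repulsion against the trifluoromethyl group on C9. The forecaster concluded that the vinyl azide would have the lower barrier, and it judged the gap from both effects together.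

The setting, unless another is named: electronic energy, ωB97M-V/def2-TZVP//B3LYP-D3(BJ)/def2-SVP, the gas phase, with a barrier measured from the separated molecules. The blind forecast that the vinyl member would have the lower barrier does not hold: the barrier in electronic energy above the separated molecules at ωB97M-V/def2-TZVP//B3LYP-D3(BJ)/def2-SVP in the gas phase for the pentafluorophenyl member, 13.0 kcal/mol, is lower than that for the vinyl member, 14.1 kcal/mol. As to the size of the gap, the blind forecast of 2.5 kcal/mol for the gap by which the vinyl member would lie below the other, both barriers taken in electronic energy above the separated molecules at ωB97M-V/def2-TZVP//B3LYP-D3(BJ)/def2-SVP in the gas phase, came out 3.6 kcal/mol too large. In the calculation, the barrier in electronic energy above the separated molecules at ωB97M-V/def2-TZVP//B3LYP-D3(BJ)/def2-SVP in the gas phase of the pentafluorophenyl member lies 1.1 kcal/mol below that of the vinyl member.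

What do the two transition states look like? By bond order is meant the Wiberg bond order in the IAO basis, by charge the IAO charge, at B3LYP-D3(BJ)/def2-SVP. N1 carries the varied group, and the bond to ask about is N1-C9, along with the charges on the reacting atoms. The two members are about the same in the N1-C9 distance, the charge on N1, the charge on N7, the charge on C9 and the charge on C2, all at the transition state.

Then comes N7-C2, the bond at the other end of the azide. N7-C2 at the transition state of the vinyl member, 2.20 Å, is longer than N1-C9, 2.16 Å, while N1-C9 at the transition state of the pentafluorophenyl member, 2.18 Å, and N7-C2, 2.17 Å, are about the same.

How evenly do the two new bonds form? At the transition state of the vinyl member, N1-C9 and N7-C2 are about equally far along, and at the transition state of the pentafluorophenyl member, N7-C2 and N1-C9 are about equally far along. As for the place of the saddle point on the path, the transition state is early in both members.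

Where does the step end? Both reactions end at the triazole, and the reaction energy in electronic energy between the separate, relaxed molecules of the two sides at ωB97M-V/def2-TZVP//B3LYP-D3(BJ)/def2-SVP in the gas phase for the vinyl member, -77.5 kcal/mol, is lower than that for the pentafluorophenyl member, -76.0 kcal/mol.

Last comes a second pair of barriers: the barrier in electronic energy above the separated molecules at B3LYP-D3(BJ)/def2-SVP in the gas phase for the vinyl member, 8.5 kcal/mol, and that for the pentafluorophenyl member, 8.1 kcal/mol, are about the same.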